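In the step `C[C:2](=O)[O:9][N-:6][C:8](=[O:4])[C:5]1(c2cc(F)cc(F)c2)CC1>>C[C:2](=O)[O-:9].Fc1cc(F)cc([C:5]2([N:6]=[C:8]=[O:4])CC2)c1`, does N6-O9 open before C5 reaches N6, or do the two events share one motion? The step drawn here, read from left to right, is a Lossen rearrangement of an O-acyl hydroxamate anion to an isocyanate and a carboxylate ion.

The anion carries its formal negative charge on N6, which is bonded to C8 and to O9. O9 links N6 to the acetyl carbon C2, and C8 is the carbonyl carbon that bears O4 and is joined to C5. The anion also holds a three-membered carbon ring and a phenyl ring with two fluorine atoms. C5 belongs to the first of these rings and bears the second. Across the arrow, C5-N6 forms, C5-C8 and N6-O9 break, and C8-N6 rises to a double bond. The fragment holding O9 leaves as the carboxylate ion `CC(=O)[O-]`, and the remainder ends as the isocyanate `O=C=NC1(c2cc(F)cc(F)c2)CC1`. Three questions are open. How many stages does the path take, how far has each bond come at the saddle point, and where does the negative charge go?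

Along the path the bonds change in one stage, and the optimised saddle point has a single imaginary frequency of 493i cm-1. The starting geometry has a C5-C8 distance of 1.53 Å at the reactant end of the path and an N6-O9 distance of 1.45 Å. The saddle point itself shows 2.01 Å for C5-N6 and 1.70 Å for C5-C8 and 2.15 Å for N6-O9 at the transition state. The isocyanate ends with a C5-N6 distance of 1.43 Å at the product end of the path.

How far has each bond travelled at that point? Here the charges are IAO charges and the bond orders are of Wiberg's kind, in the IAO basis, at B3LYP-D3(BJ)/ma-def2-SVP (with p functions on hydrogen). N6-O9 stands at 72% of its change in bond order at the transition state, while C5-N6 stands at 31% of its change in bond order and C5-C8 stands at 38% of its change in bond order. In terms of sequence, along the path C5-N6 lags behind N6-O9, and along the path N6-O9 changes before C5-C8. Directly at the saddle point, the bond order of C5-C8 at the transition state, 0.57, is larger than that of N6-O9, 0.25. Around C8 the structure has a bond order of 1.71 for C8-N6 at the transition state and a bond order of 1.60 for C8-O4, and the departing fragment has a bond order of 1.39 for C2-O9. Which bond carries the motion across the saddle point? In the calculation, N6-O9 makes up 51% of the stretching of the three forming and breaking bonds in the imaginary mode, and C5-N6 makes up 33% of the stretching of the three forming and breaking bonds in the imaginary mode. As for the position on the path, the three forming and breaking bonds have made 47% of their change in bond order on average at the transition state, and this is a central transition state.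

The negative charge can be followed on the two atoms of the opening bond. The reactant has N6 with a charge of -0.39 e at the reactant end of the path and O9 with a charge of -0.28 e. The saddle point has N6 with a charge of -0.29 e at the transition state and O9 with a charge of -0.59 e.

How high is the climb, and where does the step end? Energies are given in enthalpy at ωB97M-V/def2-TZVP//B3LYP-D3(BJ)/ma-def2-SVP (with p functions on hydrogen) in a conductor-like polarizable continuum model of water and a barrier is counted from the minimum at the reactant end of the path, unless something else is named; the geometries were optimised in that medium too. For the climb, the calculation gives a 27.8 kcal/mol barrier in enthalpy above the minimum at the reactant end of the path at ωB97M-V/def2-TZVP//B3LYP-D3(BJ)/ma-def2-SVP (with p functions on hydrogen) in a conductor-like polarizable continuum model of water. Past the saddle point comes a reaction energy that comes to -28.7 kcal/mol in enthalpy between the minima at the two ends of the path at ωB97M-V/def2-TZVP//B3LYP-D3(BJ)/ma-def2-SVP (with p functions on hydrogen) in a conductor-like polarizable continuum model of water.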